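The difluoromethyl member: `C[C:7](=[O:4])[N:9](C(F)F)[Si:6](C)(C)C>>C/[C:7]([O:4][Si:6](C)(C)C)=[N:9]\C(F)F`. The ethyl member: `CC[N:9]([C:7](C)=[O:4])[Si:6](C)(C)C>>CC/[N:9]=[C:7](\C)[O:4][Si:6](C)(C)C`. Taken from left to right as drawn, each of the two reactions is a 1,3-shift of a silyl group from nitrogen to oxygen.

The difluoromethyl member and the ethyl member share one frame. On the left-hand side of each stands a single molecule, an acetyl unit whose carbon, C7, carries a methyl group, a double bond to O4 and a single bond to N9. A trimethylsilyl group is held on N9 through Si6, which makes this an amide with silicon on its nitrogen. On the right-hand side of each stands a single molecule again, built from the same atoms. There the trimethylsilyl group is held on O4 through Si6, and N9 has lost its silicon. The right-hand side has the Si6-O4 bond, which the left-hand side lacks. The Si6-N9 bond is gone. Between the atoms that stay joined, N9-C7 rises to a double bond and C7-O4 drops to a single bond. All of this is the same in both members. The one group that is changed is the remaining substituent on N9: a difluoromethyl group in the difluoromethyl member, an ethyl group in the ethyl member. On both sides of each reaction it sits directly on N9, an atom whose bonds change. In the difluoromethyl member two fluorines stand on the carbon attached to N9; in the ethyl member that carbon carries a methyl group.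

Reaction energies are ranked with their signs, the more negative being the lower, and not ranked at 1.0 kcal/mol or less apart; what is compared throughout is the electronic reaction energy at B3LYP-D3(BJ)/def2-SVP; the structures of reactants and products were optimised once, in the gas phase, and both media use them; right-hand side less left-hand side, taken between the reactant and the product, each at its lowest located minimum: that is either member's reaction energy. In the gas phase the reaction energy of the difluoromethyl member is 3.5 kcal/mol and that of the ethyl member 4.4 kcal/mol: a difference of 0.9 kcal/mol, too close to call. Taken in a conductor-like polarizable continuum model of toluene, the reaction energy is 4.1 kcal/mol in the difluoromethyl member's case and 5.7 kcal/mol in the ethyl member's; the two differ by 1.6 kcal/mol, with the difluoromethyl member the lower. The difference, the ethyl member's reaction energy less the difluoromethyl member's, is what a formal exchange would cost or give: the ethyl member's reaction forwards together with the difluoromethyl member's backwards. The step from the gas phase to the conductor-like model of toluene changes the reaction energy of the difluoromethyl member by +0.6 kcal/mol and that of the ethyl member by +1.3 kcal/mol; the difference between the two changes by 0.7 kcal/mol, from +0.9 kcal/mol to +1.6 kcal/mol. In this class, where 216 pairs of 160 reactions are counted, a pair's difference changes by a median of 0.2 kcal/mol, against 1.1 kcal/mol for a reaction energy alone, both as sizes; in eight pairs out of ten the change is 0.3 kcal/mol or less; a lower member can be named in the gas phase in 95 pairs: in the conductor-like model of toluene the same member is lower in 88, the other in none, and the call is too close in 7; the pairs counted for the class include this pair. For a pair of the class that was not counted, the difference in the gas phase serves as the estimate in the conductor-like model of toluene, to within 0.3 kcal/mol eight times out of ten; of the 95 ranked pairs the ranking survives in 88; one reaction energy alone shifts by 1.1 kcal/mol in the median, at least double the 0.2 kcal/mol of a difference; the 0.3 kcal/mol reflects how the differences scatter, not how accurate the continuum model is. Carried over unchanged, this pair's difference would be off by 0.7 kcal/mol, outside the 0.3 kcal/mol allowed; in the gas phase no lower member can be named, while in the conductor-like model of toluene the difluoromethyl member lies lower.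

How often such an estimate holds was counted on some computed cases of the class; for further cases it may hold less often.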